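Student: One saddle point, and I keep meeting several numbers for its barrier; which of them is the barrier?

Tutor: Let us start from the structures and go slowly. Here is the reaction as drawn: `CC(C)C[C@H:1]1[CH2:8][C:9](=O)[CH2:3]1>>CC(C)C[CH:1]=[CH2:3].O=[C:9]=[CH2:8]`. The reactant is a cyclobutanone, a four-membered ring with one ketone carbon in it. C9 carries the carbonyl oxygen, and the methylene carbons C8 and C3 sit on either side of it. C1 links those two methylenes and bears the isobutyl chain, the only substituent on the ring. Reading across the arrow, C8-C1 and C3-C9 break, C8-C9 rises to a double bond in the ketene, and C1-C3 rises to a double bond in the alkene.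

As drawn, from left to right, this step is a [2+2] cycloreversion of a cyclobutanone to a ketene and an alkene.

Now, what is open? How high does this saddle point stand above the reactant? What happens to that figure when we change the kind of energy we count, then the level of theory, then the medium?

We need one agreed starting figure before anything else. The level is ωB97M-V/def2-TZVP//B3LYP-D3(BJ)/def2-SVP in the gas phase and the energies are given in electronic energy, unless something else is named; a barrier is counted from the reactant at its lowest located minimum. On that footing, the calculation gives a barrier of 50.9 kcal/mol in electronic energy above the reactant at its lowest located minimum at ωB97M-V/def2-TZVP//B3LYP-D3(BJ)/def2-SVP in the gas phase.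

Now walk through the kinds of energy one at a time, keeping the saddle point and the reactant as they are. Zero-point energy brings us to a barrier of 48.7 kcal/mol in electronic energy with zero-point energy above the reactant at its lowest located minimum at ωB97M-V/def2-TZVP//B3LYP-D3(BJ)/def2-SVP in the gas phase. The next stop is a barrier of 48.8 kcal/mol in enthalpy above the reactant at its lowest located minimum at ωB97M-V/def2-TZVP//B3LYP-D3(BJ)/def2-SVP in the gas phase. Free energy then comes as a barrier of 49.0 kcal/mol in free energy (harmonic, 1 atm) above the reactant at its lowest located minimum at ωB97M-V/def2-TZVP//B3LYP-D3(BJ)/def2-SVP in the gas phase. The treatment of low modes after Grimme gives each vibration an entropy between that of a harmonic oscillator and that of a free rotor, closer to the rotor the softer the vibration, while zero-point energy and enthalpy stay harmonic. With that treatment we have a barrier of 48.8 kcal/mol in free energy (low modes after Grimme, 1 atm) above the reactant at its lowest located minimum at ωB97M-V/def2-TZVP//B3LYP-D3(BJ)/def2-SVP in the gas phase. The last switch in this row is the standard state, which gives a barrier of 49.0 kcal/mol in free energy (harmonic, 1 M) above the reactant at its lowest located minimum at ωB97M-V/def2-TZVP//B3LYP-D3(BJ)/def2-SVP in the gas phase and a barrier of 48.8 kcal/mol in free energy (low modes after Grimme, 1 M) above the reactant at its lowest located minimum at ωB97M-V/def2-TZVP//B3LYP-D3(BJ)/def2-SVP in the gas phase.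

Next, keep the same geometries and change only the method behind the energy. On the geometries optimised at B3LYP-D3(BJ)/def2-SVP, the saddle point's and those of the minima on both sides, the barrier in electronic energy above the reactant at its lowest located minimum in the gas phase comes to 45.6 kcal/mol at B3LYP-D3(BJ)/def2-SVP, 49.5 kcal/mol at M06-2X/6-311+G(d,p), 52.6 kcal/mol at M06-2X/6-31G(d), 51.6 kcal/mol at ωB97X-D/6-311+G(d,p) and 50.9 kcal/mol at ωB97M-V/def2-TZVP. Taking the geometry's own level as the reference, in electronic energy in the gas phase, the change from B3LYP-D3(BJ)/def2-SVP to M06-2X/6-311+G(d,p)//B3LYP-D3(BJ)/def2-SVP raises the barrier, counted from the reactant at its lowest located minimum, by 3.9 kcal/mol. In the same way, in electronic energy in the gas phase, the change from B3LYP-D3(BJ)/def2-SVP to M06-2X/6-31G(d)//B3LYP-D3(BJ)/def2-SVP raises the barrier, counted from the reactant at its lowest located minimum, by 7.0 kcal/mol, and in electronic energy in the gas phase, the change from B3LYP-D3(BJ)/def2-SVP to ωB97X-D/6-311+G(d,p)//B3LYP-D3(BJ)/def2-SVP raises the barrier, counted from the reactant at its lowest located minimum, by 6.0 kcal/mol.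

Last comes the medium, again with the geometry's own level as the reference, and two continuum models for each of two solvents. Going from the gas phase to a conductor-like polarizable continuum model of acetonitrile at B3LYP-D3(BJ)/def2-SVP, in electronic energy, lowers the barrier, counted from the reactant at its lowest located minimum, by 2.8 kcal/mol, and going from the gas phase to the SMD (solvation model based on density) continuum model of acetonitrile at B3LYP-D3(BJ)/def2-SVP, in electronic energy, lowers the barrier, counted from the reactant at its lowest located minimum, by 1.8 kcal/mol. Going from the gas phase to a conductor-like polarizable continuum model of toluene at B3LYP-D3(BJ)/def2-SVP, in electronic energy, lowers the barrier, counted from the reactant at its lowest located minimum, by 1.4 kcal/mol, while going from the gas phase to the SMD (solvation model based on density) continuum model of toluene at B3LYP-D3(BJ)/def2-SVP, in electronic energy, moves the barrier, counted from the reactant at its lowest located minimum, by 0.1 kcal/mol, which counts as about the same.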